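The question is this: for the step `O=[C:3]=[CH:8]C(F)(F)F.Fc1cc(F)cc([CH:9]=[O:4])c1>>O=[C:3]1[C@@H:8](C(F)(F)F)[C@@H:9](c2cc(F)cc(F)c2)[O:4]1`, how high is the barrier and what does the transition state look like?

The forecaster could see the structures, the bonds that change, the level and the medium, and it could see no number of the calculation. The step drawn here, read from left to right, is a [2+2] cycloaddition of a ketene with a carbonyl compound to a beta-lactone. Partner A is `O=[C:3]=[CH:8]C(F)(F)F`, which bears C3 and C8, and partner B is `[O:4]=[CH:9]c1cc(F)cc(F)c1`, which bears O4 and C9. As drawn, the trifluoromethyl group stands on C8 and the difluorophenyl ring stands on C9. C8-C9 and C3-O4 form, while C8-C3 and C9-O4 each drop to a single bond. The drawn product holds a four-membered ring.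

The forecaster reasoned that a lone pair of O4 would attack the electrophilic C3. It reasoned that the trifluoromethyl group would make C3 more electrophilic and would favour short C3-O4 bonding. It expected C3-O4 to be close to a bond at the transition state and C8-C9 to be still long. The forecaster judged that the difluorophenyl ring would make O4 a weaker nucleophile and would raise the barrier. It reasoned that no solvent or catalyst would be present to stabilise the zwitterionic character, and it expected a barrier raised by this as well. The forecaster concluded that the averaged progress of C3-O4 and C8-C9 would be intermediate, and it guessed a central transition state.

Now to the calculation, and to the geometry of the saddle point. The optimised structure has C8-C9 at 2.40 Å at the transition state, and the forecast of 2.40 Å for C8-C9 is exactly the calculated value and counts as a hit. On the oxygen side, the calculation has C3-O4 at 1.64 Å, and the forecast of 1.75 Å for C3-O4 is 0.11 Å longer than the calculated value and counts as a hit. Next come C8-C9 at 1.56 Å at the product end of the path and C3-O4 at 1.37 Å.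

How far have the bonds come? Bond orders are Wiberg bond orders in the IAO basis and charges are IAO charges, at B3LYP-D3(BJ)/def2-SVP. The saddle point carries a C8-C9 bond order of 0.27 at the transition state and a C3-O4 bond order of 0.57. The two bonds drawn double in the reactants stand at a C8-C3 bond order of 1.32 and a C9-O4 bond order of 1.31. C8-C9 has made 28% of its change in bond order, and C3-O4 has made 54% of its change in bond order. On average the two forming bonds stand at 41% of their change in bond order, with a synchronicity of 0.68 at the transition state. The blind forecast that the transition state would be central holds: this is a central transition state. At the transition state, C3-O4 is further along than C8-C9, and the path runs in one stage.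

Turning to the charges, the calculation assigns O4 with a charge of -0.40 e at the reactant end of the path and O4 with a charge of -0.37 e at the transition state. The ketene carbon that O4 meets appears as C3 with a charge of 0.48 e at the reactant end of the path and C3 with a charge of 0.47 e at the transition state.

What remains is the energy. Energies are given in electronic energy at ωB97M-V/def2-TZVP//B3LYP-D3(BJ)/def2-SVP in the gas phase, unless something else is named, and a barrier is counted from the complex of the two partners. One way into the climb is to divide it between the two partners. The 26.0 kcal/mol of electronic energy to distort partner A, the 7.2 kcal/mol of electronic energy to distort partner B and the electronic interaction energy of -12.4 kcal/mol between them add up to the barrier of 20.8 kcal/mol in electronic energy above the separated molecules at B3LYP-D3(BJ)/def2-SVP in the gas phase. The electronic distortion energy of partner B at B3LYP-D3(BJ)/def2-SVP in the gas phase, 7.2 kcal/mol, is smaller than that of partner A, 26.0 kcal/mol. As a check on the medium, going from the gas phase to the SMD (solvation model based on density) continuum model of acetonitrile at B3LYP-D3(BJ)/def2-SVP, in electronic energy, lowers the barrier, counted from the separated molecules, by 1.3 kcal/mol. For the other solvent, going from the gas phase to the SMD (solvation model based on density) continuum model of toluene at B3LYP-D3(BJ)/def2-SVP, in electronic energy, moves the barrier, counted from the separated molecules, by 0.1 kcal/mol, which counts as about the same. Across the whole step, the computed result is a -23.3 kcal/mol reaction energy in electronic energy between the minima at the two ends of the path at ωB97M-V/def2-TZVP//B3LYP-D3(BJ)/def2-SVP in the gas phase. For the height asked about at the start, the calculation yields a 31.0 kcal/mol barrier in electronic energy above the complex of the two partners at ωB97M-V/def2-TZVP//B3LYP-D3(BJ)/def2-SVP in the gas phase, and the blind forecast of 24.0 kcal/mol for the barrier in electronic energy above the complex of the two partners at ωB97M-V/def2-TZVP//B3LYP-D3(BJ)/def2-SVP in the gas phase lies 7.0 kcal/mol under the calculated value.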